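Start with me at the reactant end of the path, with the anion exactly as you find it drawn on the left. Here is the whole step, with labels on the reacting atoms: `CC(C)C[C@@:8](C)([C:7](=[O:2])[O-:10])[N+:5](=[O:1])[O-:3]>>CC(C)C/[C:8](C)=[N+:5](\[O-:1])[O-:3].[C:7](=[O:2])=[O:10]`.

The step drawn here, read from left to right, is a loss of carbon dioxide from a nitroacetate anion.

Now read the left side with care. C8 carries four groups: a methyl group, an isobutyl group, the carboxylate carbon C7 and the nitro nitrogen N5. C7 holds O2 by a double bond and O10 by a single bond, and O10 bears a negative charge. N5 bears a positive charge, with a double bond to O1 and a single bond to O3, and O3 bears a negative charge. Add up those formal charges and you have one negative charge on the whole anion.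

Turn to the right side. C7, O2 and O10 now stand apart as neutral carbon dioxide. The other fragment keeps the methyl group and the isobutyl group on C8. C8 is double-bonded to N5, and O1 and O3 each bear a negative charge. You can read the remaining changes from the drawing as well. As drawn, one bond breaks, C7-C8. O10-C7 rises to a double bond. C8-N5 rises to a double bond. N5-O1 drops to a single bond.

You need two conventions from here on. Bond orders are Wiberg bond orders in the IAO basis. For the energies, unless the sentence names something else, read every energy as electronic energy at B3LYP-D3(BJ)/ma-def2-SVP (with p functions on hydrogen) in a conductor-like polarizable continuum model of water and every barrier as measured from the minimum at the reactant end of the path; the geometries were optimised in that medium too.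

Fix your eye on C7-C8, the bond that breaks. 23% into the stretch of the path in which the bonds change, the electronic energy at B3LYP-D3(BJ)/ma-def2-SVP (with p functions on hydrogen) in a conductor-like polarizable continuum model of water stands at 6.5 kcal/mol above the minimum at the reactant end of the path; C7-C8 is 1.81 Å long (bond order 0.68).

Where does the transition state lie? 70% of the stretch of the path in which the bonds change lies before the transition state.

And how do you grade it, early or late? Early or late is judged here by the bond order: the breaking bond has come 75% of its way at the transition state (early under 40%, late over 60%), which makes it late; the place on the way, in per cent of the stretch, is a second measure.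

Now go to that place on the path and look at C7-C8 again. 70% into the stretch of the path in which the bonds change, the electronic energy at B3LYP-D3(BJ)/ma-def2-SVP (with p functions on hydrogen) in a conductor-like polarizable continuum model of water stands at 14.1 kcal/mol above the minimum at the reactant end of the path; C7-C8 is 2.31 Å long (bond order 0.21).

How high is the climb? The calculation gives a 14.1 kcal/mol barrier in electronic energy above the minimum at the reactant end of the path at B3LYP-D3(BJ)/ma-def2-SVP (with p functions on hydrogen) in a conductor-like polarizable continuum model of water. Beside it stands an 18.6 kcal/mol barrier in electronic energy above the minimum at the reactant end of the path at ωB97M-V/def2-TZVP//B3LYP-D3(BJ)/ma-def2-SVP (with p functions on hydrogen) in a conductor-like polarizable continuum model of water.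

From the point at 70% of the stretch of the path in which the bonds change, the energy has 5.0 kcal/mol yet to fall to the minimum at the product end of the path. The step as a whole carries a reaction energy that comes to 9.1 kcal/mol in electronic energy between the minima at the two ends of the path at B3LYP-D3(BJ)/ma-def2-SVP (with p functions on hydrogen) in a conductor-like polarizable continuum model of water.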